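`CC(C)(C)[C@:1](C)([C:10](=[O:9])[O-:3])[N+:4](=[O:6])[O-:5]`

Let us begin with the bond that has to break, C10-C1. As drawn, no bond forms between atoms that were apart. Here is the reaction with its labels: `CC(C)(C)[C@:1](C)([C:10](=[O:9])[O-:3])[N+:4](=[O:6])[O-:5]>>CC(C)(C)/[C:1](C)=[N+:4](/[O-:6])[O-:5].[C:10](=[O:9])=[O:3]`. The step drawn here, read from left to right, is a loss of carbon dioxide from a nitroacetate anion.

Read the left side with me. C1 carries four groups: a tert-butyl group, a methyl group, the carboxylate carbon C10 and the nitro nitrogen N4. C10 holds O9 by a double bond and O3 by a single bond, and O3 bears a formal negative charge. N4 bears a formal positive charge, with a double bond to O6 and a single bond to O5, and O5 bears a formal negative charge. Notice that C10 and N4 both sit on C1.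

Now the right side. C10 stands apart from C1, with O9 and O3 each joined to it by a double bond, so O3-C10 rises to a double bond. C1 keeps its tert-butyl group and its methyl group and has three neighbours. C1-N4 rises to a double bond. N4-O6 drops to a single bond. Count the formal charges there too: O5 and O6 each bear a negative one, N4 bears a positive one, and the carbon dioxide bears none. Tick these atoms off on the labelled structures, and keep your pencil on C1 and C10.

Now we walk along the path, and you need two conventions for that. The level is B3LYP-D3(BJ)/ma-def2-SVP (with p functions on hydrogen) in a conductor-like polarizable continuum model of water, the energies are given in electronic energy and a barrier is counted from the minimum at the reactant end of the path, unless something else is named; the geometries were optimised in that medium too. Bond orders are Wiberg bond orders in the IAO basis and charges are IAO charges.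

Put your eye on C10-C1. 5% of the way along the stretch of the path in which the bonds change, the electronic energy at B3LYP-D3(BJ)/ma-def2-SVP (with p functions on hydrogen) in a conductor-like polarizable continuum model of water lies 2.5 kcal/mol above the minimum at the reactant end of the path; C10-C1 measures 1.68 Å (bond order 0.80). At what place on the path has this bond reached half of its change? C10-C1 reaches half of its change at 49% of the stretch of the path in which the bonds change. Now return to C10-C1 at the next point. 50% of the way along the stretch of the path in which the bonds change, the electronic energy at B3LYP-D3(BJ)/ma-def2-SVP (with p functions on hydrogen) in a conductor-like polarizable continuum model of water lies 13.4 kcal/mol above the minimum at the reactant end of the path; C10-C1 measures 2.11 Å (bond order 0.42). The path goes on beyond the point at 50% of that stretch: the energy there is still 3.7 kcal/mol above the minimum at the product end of the path. The calculation gives a 9.7 kcal/mol reaction energy at B3LYP-D3(BJ)/ma-def2-SVP (with p functions on hydrogen) in a conductor-like polarizable continuum model of water, in electronic energy, between the minima at the two ends of the path.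

Where does the transition state lie? The transition state comes at 70% of the stretch of the path in which the bonds change. How far has C10-C1 travelled at that transition state? Early or late is judged here by the bond order: the breaking bond has come 76% of its way at the transition state (early under 40%, late over 60%), which makes it late; the place on the way, in per cent of the stretch, is a second measure. The path runs in one stage. How high is the climb to the transition state? The climb comes out as a 15.2 kcal/mol barrier at B3LYP-D3(BJ)/ma-def2-SVP (with p functions on hydrogen) in a conductor-like polarizable continuum model of water, in electronic energy, above the minimum at the reactant end of the path. Beside it, the calculation has a 19.8 kcal/mol barrier at ωB97M-V/def2-TZVP//B3LYP-D3(BJ)/ma-def2-SVP (with p functions on hydrogen) in a conductor-like polarizable continuum model of water, in electronic energy, above the minimum at the reactant end of the path.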